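`CO/[CH:4]=[CH:5]/[CH:3]=[CH:9]/C.C[C:6]#[C:8]C#N>>CO[C@H:4]1[CH:5]=[CH:3][C@@H:9](C)[C:6](C)=[C:8]1C#N`

`COC/[CH:4]=[CH:5]/[CH:3]=[CH:9]/C.C[C:6]#[C:8]C#N>>COC[C@H:4]1[CH:5]=[CH:3][C@@H:9](C)[C:6](C)=[C:8]1C#N`

The two reactions shown share their class: either one, taken from left to right as drawn, is a Diels-Alder reaction with an alkyne as the dienophile.

The methoxy member carries a methoxy group on C4 and the methoxymethyl member a methoxymethyl group there; nothing else in the two drawings differs. On the left-hand side of each reaction stand two separate molecules: an open-chain diene with the carbons C4, C5, C3 and C9 in a row and a methyl group on C9, and an alkyne with a methyl group on C6 and a cyano group on C8. On the right-hand side stands one molecule, built on a six-membered carbon ring of C4, C5, C3, C9, C6 and C8, with C4 and C9 drawn as stereocentres. The bonds it has that the left-hand side lacks are C9-C6 and C4-C8. No pair of atoms bonded on the left-hand side is unbonded on the right-hand side. C5-C4 and C9-C3 drop to single bonds, C6-C8 drops to a double bond, and C3-C5 rises to a double bond. In the methoxy member, on both sides, the oxygen of the group is bonded directly to C4, an atom whose bonds change. In the methoxymethyl member, on both sides, a methylene carbon is bonded to C4, and the oxygen stands one atom away from it.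

The reaction energies compared are electronic ones, for the gas phase; reaction energies are ranked with their signs, the more negative being the lower, and not ranked at 1.0 kcal/mol or less apart; the four numbers rest on the structures optimised at B3LYP-D3(BJ)/def2-SVP; one definition serves both members: right-hand side less left-hand side, taken between the separate, relaxed molecules of the two sides.

At M06-2X/def2-TZVP the reaction energy of the methoxy member is -52.7 kcal/mol and that of the methoxymethyl member -58.2 kcal/mol, so that the methoxymethyl member lies 5.5 kcal/mol lower.

The reaction energies at ωB97M-V/def2-TZVP are -57.3 kcal/mol (the methoxy member) and -62.8 kcal/mol (the methoxymethyl member): the methoxymethyl member is lower in reaction energy by 5.5 kcal/mol.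

The difference, the methoxymethyl member's reaction energy less the methoxy member's, is itself a reaction energy: that of a formal exchange, the methoxymethyl member's reaction run forwards and the methoxy member's run backwards.

The shifts from M06-2X/def2-TZVP to ωB97M-V/def2-TZVP are -4.6 kcal/mol (the methoxy member) and -4.6 kcal/mol (the methoxymethyl member); the difference is -5.5 kcal/mol both times: unchanged to the tenth.

For 112 counted pairs from 157 reactions of the class, 0.2 kcal/mol is the median size of a difference's change, 3.9 kcal/mol that of a reaction energy's shift; in eight pairs out of ten the change is 0.5 kcal/mol or less; a lower member can be named at M06-2X/def2-TZVP in 89 pairs: at ωB97M-V/def2-TZVP the same member is lower in 83, the other in none, and the call is too close in 6; this pair was itself counted for the class.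

For a pair of the class that was not counted, the difference at M06-2X/def2-TZVP is kept as the estimate at ωB97M-V/def2-TZVP, with 0.5 kcal/mol either way covering eight cases out of ten; the ranking is kept in 83 of 89 ranked pairs; a difference changes by 0.2 kcal/mol in the median, a reaction energy on its own shifts by 3.9 kcal/mol: at least twice as much; the counts compare one setting with the other and give no verdict on either level.

In this pair the difference is the same to the tenth at both settings, within the rule's 0.5 kcal/mol; and the methoxymethyl member keeps the lower reaction energy from M06-2X/def2-TZVP to ωB97M-V/def2-TZVP.

How often such an estimate holds was counted on some computed cases of the class; for further cases it may hold less often.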